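`CC(=O)[CH:8]1[CH:7]2[O:6][C:3]21C`

A ring of four reacting atoms, C3, C8, C7 and O6, carries the bond changes at the saddle point of the step `CC(=O)[CH:8]1[CH:7]2[O:6][C:3]21C>>CC(=O)/[CH:8]=[CH:7]/[C:3](C)=[O:6]`. A carbon-carbon bond breaks, a carbon-oxygen bond breaks, a carbon-carbon single bond becomes a double bond and a carbon-oxygen single bond becomes a double bond: this step and the other members of its class, steps that start from one molecule, taken from two public data sets and computed anew, share this pattern of bonds. The class takes in which changing bonds share an atom and leaves out all else in a structure; in size the members go up to 9 non-hydrogen atoms. The reactant, `CC(=O)[CH:8]1[CH:7]2[O:6][C:3]21C`, is a neutral bicyclic molecule: two three-membered rings share the atoms C3 and C7, which are bonded to each other. The third member of one ring is the carbon C8, and the third member of the other is the oxygen O6. C3 carries a methyl group, C7 a hydrogen atom, and C8 a hydrogen atom and an acetyl group, attached through its carbonyl carbon. O6 is bonded to C3 and C7 and to nothing else. C3-C8 breaks and the all-carbon ring opens; C7-O6 breaks and the ring with the oxygen opens. In the open-chain product, `CC(=O)/[CH:8]=[CH:7]/[C:3](C)=[O:6]`, C8-C7 rises to a double bond and C3-O6 rises to a double bond. C3 is now a ketone carbon bearing the methyl group and the doubly bonded O6, C7 and C8 each bear one hydrogen atom, and the acetyl group on C8 stands trans to C3 across the new carbon-carbon double bond. The two barriers are taken from the minimum at the reactant end of the path; one level serves throughout, B3LYP-D3(BJ)/def2-SVP, for geometries and harmonic frequencies too; free energies are for an ideal gas at 1 atm, 298.15 K; in this class one molecule passes through the saddle point. To the electronic barrier are added the changes in zero-point energy and thermal enthalpy and the entropy term, which is minus the temperature times the change in entropy. This step's barrier goes from 16.1 kcal/mol in electronic energy to 15.0 kcal/mol in free energy: by -1.1 kcal/mol. In the 90 steps counted for this class the median correction is -3.5 kcal/mol, four in five from -4.6 kcal/mol to -2.7 kcal/mol; this step's correction lies over that range. A margin of 1.1 kcal/mol around the electronic barrier less 3.5 kcal/mol took in at least four in five of these steps: keep it for a further step. Applied here the rule yields 12.6 kcal/mol, the calculation 15.0 kcal/mol; that leaves 2.4 kcal/mol, which is outside the margin.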